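Look at the drawing with me: `C1CC1[N+:1](=[CH2:6])[O-:2].C[CH:9]=[O:7]>>C[C@H:9]1[O:2][N:1](C2CC2)[CH2:6][O:7]1`. As drawn, from left to right, this step is a 1,3-dipolar cycloaddition of a nitrone to a carbonyl group. Which bonds have to be made, and which broken? C6-O7 forms, and O2-C9 forms. Neither of the two new bonds costs a drawn bond outright: C6-N1 drops to a single bond, and O7-C9 drops to a single bond. Now, what are the molecules? On the left you have two. One is the nitrone, with a cyclopropyl group on N1 and a methylene end at C6; N1 bears the formal plus charge, and O2 bears the formal minus charge. The other is acetaldehyde, whose carbonyl carbon C9 bears a methyl group and a hydrogen, and whose carbonyl oxygen is O7. And on the right? You have one molecule, a five-membered ring that runs C9, O2, N1, C6, O7, with no formal charge on any atom. What is new at C9? As drawn in the product, it is a stereocentre. Geometries, harmonic frequencies and energies are all computed at B3LYP-D3(BJ)/def2-SVP in the gas phase; a reaction energy here is the product side's energy less the reactant side's, taken between the separate, relaxed molecules of the two sides; in this class two molecules become one; free energies are for ideal gases at 298.15 K, each species at 1 atm. This step's reaction energy is -19.3 kcal/mol in electronic energy and -2.0 kcal/mol in free energy: a correction of +17.3 kcal/mol. Two molecules end as one, so free motion has turned into vibration: the entropy term alone comes to +13.8 kcal/mol; the rest of the correction, +3.5 kcal/mol, is zero-point energy and thermal enthalpy. Over 22,021 computed steps of every class in which two molecules become one (up to 28 non-hydrogen atoms), +18.1 kcal/mol is the median correction, and from +16.1 kcal/mol to +19.7 kcal/mol lie four in five; for a similar step of a class not counted here: add 18.1 kcal/mol to its electronic reaction energy; margin 2.0 kcal/mol. That margin comes from the classes counted, most of them cycloadditions, and does not hold for every class: many steps that join two molecules add only about 15 kcal/mol. In this class by itself 36 steps are counted: a median correction of +18.1 kcal/mol, with four in five from +17.3 kcal/mol to +18.7 kcal/mol; the step told here stands at the lower end of that range. The finer rule puts the reaction energy in free energy of a further step of the class at its electronic reaction energy plus 18.1 kcal/mol, margin 0.8 kcal/mol, that range's farthest reach from its median; the two margins come from how far the corrections scatter; the error of the level itself is in neither. Worked on this step, the rule by the count of molecules gives -1.2 kcal/mol; computed: -2.0 kcal/mol; 0.8 kcal/mol apart, inside the count's margin of 2.0 kcal/mol. The class's rule yields -19.3 kcal/mol plus 18.1 kcal/mol, that is -1.2 kcal/mol, and leaves 0.8 kcal/mol to the computed -2.0 kcal/mol: inside the class's margin of 0.8 kcal/mol; of the two rules neither lands nearer.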